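`O=c1o[cH:9][cH:7][cH:2][cH:1]1.C[C:4](C)=[CH2:8]>>C[C:4]1(C)[C@H:9]2OC(=O)[C@H:1]([CH:2]=[CH:7]2)[CH2:8]1`

`O=c1o[cH:9][cH:7][cH:2][cH:1]1.CC(=O)N(C)[C:4](C)=[CH2:8]>>CC(=O)N(C)[C@@:4]1(C)[C@H:9]2OC(=O)[C@H:1]([CH:2]=[CH:7]2)[CH2:8]1`

The two reactions drawn here belong to one class: read from left to right, each is a Diels-Alder reaction of a 2-pyrone with an alkene.

Same in both: the diene is the pyrone, a six-membered ring of one oxygen and five carbons, with a carbonyl group next to the ring oxygen. Going round from the ring oxygen, the ring runs C9, C7, C2, C1 and back to the carbonyl carbon. Read as a diene, it has double bonds at C7-C9 and C1-C2, joined by the single bond C2-C7. The partner in both is an alkene with the double bond C8-C4: C8 is the methylene end, and C4 is the substituted end, carrying a methyl group in each member.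

In both the methyl member and the acetyl(methyl)amino member, C1-C8 and C9-C4 form. No bond breaks outright as drawn. C8-C4 drops to a single bond, C7-C9 and C1-C2 each drop to a single bond, and C2-C7 rises to a double bond.

The one change is the other substituent on C4: a methyl group in the methyl member, and an acetyl(methyl)amino group, attached through its nitrogen, in the acetyl(methyl)amino member. The varied group therefore sits directly on an atom that gains a bond.

Each product is a bridged bicycle with C1 and C9 as bridgeheads. Three two-atom bridges link them: C2-C7, C8-C4, and the ester unit of carbonyl carbon and ring oxygen.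

Both levels are asked on one set of geometries, optimised at B3LYP-D3(BJ)/def2-SVP; the numbers compared are electronic energies in the gas phase; the zero of both barriers is the separated molecules; a gap is called only where it is larger than 1.0 kcal/mol.

At B3LYP-D3(BJ)/def2-SVP the barrier is 18.5 kcal/mol for the methyl member and 17.0 kcal/mol for the acetyl(methyl)amino member; between the two lies a gap of 1.5 kcal/mol, the acetyl(methyl)amino member being the lower.

At ωB97M-V/def2-TZVP the calculation gives 22.9 kcal/mol for the methyl member and 22.3 kcal/mol for the acetyl(methyl)amino member, a gap of 0.6 kcal/mol: too close to call.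

Set against B3LYP-D3(BJ)/def2-SVP, ωB97M-V/def2-TZVP moves the methyl member's barrier by +4.4 kcal/mol and the acetyl(methyl)amino member's by +5.3 kcal/mol; taken as the acetyl(methyl)amino member's barrier less the methyl member's, the gap is -1.5 kcal/mol at B3LYP-D3(BJ)/def2-SVP and -0.6 kcal/mol at ωB97M-V/def2-TZVP, a move of 0.9 kcal/mol.

Among 178 counted pairs that 125 reactions of the class form, the sizes of the moves have these medians: 4.4 kcal/mol for a barrier, 0.5 kcal/mol for a gap; for eight of ten gaps the move is 1.1 kcal/mol or less; the order that is called at B3LYP-D3(BJ)/def2-SVP, in 128 pairs, stands at ωB97M-V/def2-TZVP in 114, is turned round in 1 and is too close to call in 13; this pair is among those counted.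

Should a further pair of this class come up, carry the gap over from B3LYP-D3(BJ)/def2-SVP to ωB97M-V/def2-TZVP unchanged and allow 1.1 kcal/mol, which covers eight cases of ten; a barrier by itself moves by 4.4 kcal/mol in the median, at least twice as far as a gap (0.5 kcal/mol); how true either level is lies outside these numbers.

With 0.9 kcal/mol, the move of this pair's gap lies within the 1.1 kcal/mol that eight of ten keep; the order of the two is called at B3LYP-D3(BJ)/def2-SVP and too close to call at ωB97M-V/def2-TZVP.

How often such an estimate holds was counted on some computed cases of the class; for further cases it may hold less often.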